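On the left of `O=CC[C:8](CC=O)=[O+:7][O-:3].CC[OH:4]>>CC[O:4][C:8](CC=O)(CC=O)[O:7][OH:3]`, C8 carries two identical arms, each a methylene group ending in an aldehyde group, and a double bond to O7.

As drawn, from left to right, this step is an addition of the O-H bond of a single water or alcohol molecule across a carbonyl oxide, computed in the gas phase.

Which molecules meet on the left? The first is the carbonyl oxide, in which O7 bears a formal positive charge and joins C8 to O3, and O3, bonded to O7 alone, bears a formal negative charge. The second is ethanol, in which O4 carries an ethyl group and H4.

What stands on the right? One neutral molecule, with no formal charge on any atom. C8 there has four neighbours: the carbons of its two arms, O4 and O7. O4 links the ethyl group to C8, and O7 links C8 to O3, which ends the chain as a hydroperoxy group with the former H4 on it.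

Which bonds differ between the two sides? C8-O4 and O3-H4 are new on the product side, and O4-H4 is gone. C8-O7 drops to a single bond.

The comparison is of electronic energies in the gas phase; the geometries come from B3LYP-D3(BJ)/def2-SVP and stay the same at both levels; each reaction energy is taken between the separate, relaxed molecules of the two sides.

This step's reaction energy is -47.3 kcal/mol at M06-2X/def2-TZVP and -45.3 kcal/mol at ωB97M-V/def2-TZVP, a shift of +2.0 kcal/mol.

In this class, with 124 steps counted, the shift has a median of +1.6 kcal/mol, eight of ten from +0.6 kcal/mol to +2.2 kcal/mol; among those counted, this step lies inside that span.

For a further step of this class, the estimate of the reaction energy at ωB97M-V/def2-TZVP is the value at M06-2X/def2-TZVP plus 1.6 kcal/mol, allowing 1.0 kcal/mol (how far that span reaches from its median); the margin tells how well the one level can stand in for the other in this class, not how accurate either is; 1.0 kcal/mol of margin on a median of 1.6 kcal/mol is more than half: what carries to a further step is the direction of the shift more than its size.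

For this step the rule yields -47.3 kcal/mol plus 1.6 kcal/mol, that is -45.7 kcal/mol, where ωB97M-V/def2-TZVP gives -45.3 kcal/mol; the two values lie 0.4 kcal/mol apart, inside the margin; taken over unchanged, the value at M06-2X/def2-TZVP would lie 2.0 kcal/mol from the one at ωB97M-V/def2-TZVP.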